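In `C[BH-:8](C)[N+:7](C)=[C:9]1CCC1>>C[B:8](C)[N:7](C)[CH:9]1CCC1`, H8-C9 forms. In the same step, B8-H8 breaks. The step drawn here, read from left to right, is a hydride shift from boron to carbon in the Lewis adduct of a borane and an imine. The step starts from the Lewis adduct of the borane and the imine, and the B-N bond stays; the saddle point and the path are computed here for that adduct alone, in the gas phase. In the reactant, B8 carries two methyl groups and H8, is bonded to N7, and bears the formal negative charge. N7 bears the formal positive charge, carries one methyl group, and is joined by a double bond to C9. C9 is a member of a four-membered carbon ring whose other three atoms are methylene carbons. C9-N7 drops to a single bond. In the product, an aminoborane, neither B8 nor N7 carries a formal charge; B8 has three neighbours, N7 has three, and C9 holds the former H8 beside N7 and two ring carbons. Each barrier stands above the reactant at its lowest located minimum; the structures are the gas-phase ones throughout, and a solvent model is laid on them in single-point calculations; barriers are told in electronic energy, at B3LYP-D3(BJ)/def2-SVP. For this step the calculation gives a barrier of 28.4 kcal/mol in the gas phase and of 30.0 kcal/mol in a conductor-like polarizable continuum model of toluene; that makes a shift of +1.6 kcal/mol. Among the steps counted for the class, 108 in all, the shifts centre on a median of +1.4 kcal/mol, with eight of ten inside +1.0 kcal/mol to +1.8 kcal/mol; this step, itself counted, lies within that span. Turning to a further step of this class, the barrier in the gas phase plus 1.4 kcal/mol serves as the estimate of the one in the conductor-like model of toluene, the margin being 0.4 kcal/mol, the span's greatest distance from the median; such a margin leaves the continuum model's own error aside. Worked through for this step, 28.4 kcal/mol plus 1.4 kcal/mol equals 29.8 kcal/mol; in the conductor-like model of toluene the calculation finds 30.0 kcal/mol; the gap, 0.2 kcal/mol, lies inside the margin; without the 1.4 kcal/mol of the rule the gap is 1.6 kcal/mol.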